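Let us start with what we can read off the board. On one side stands the azide `N#CC[N:6]=[N+:5]=[N-:4]`. Its substituted nitrogen N6 carries a cyanomethyl group, and its terminal nitrogen N4 has no substituent. On the other side stands the alkene `C[C:3](C)=[CH:8]C(=O)C(F)(F)F`. Here C3 bears two methyl groups, and C8 bears one hydrogen and the trifluoroacetyl group.

Two orientations are open to this pair. One joins N6 to C3 and N4 to C8, as drawn in `N#CC[N:6]=[N+:5]=[N-:4].C[C:3](C)=[CH:8]C(=O)C(F)(F)F>>C[C:3]1(C)[N:6](CC#N)[N:5]=[N:4][C@H:8]1C(=O)C(F)(F)F`. We call it the trifluoroacetyl-bearing carbon at terminal nitrogen path, and its product is `C[C:3]1(C)[C@H:8](C(=O)C(F)(F)F)[N:4]=[N:5][N:6]1CC#N`. The other joins N6 to C8 and N4 to C3, which gives `C[C:3]1(C)[N:4]=[N:5][N:6](CC#N)[C@H:8]1C(=O)C(F)(F)F`. We call that one the trifluoroacetyl-bearing carbon at substituted nitrogen path. In either orientation two bonds form, a ring of five atoms closes, and C3-C8 and N5-N6 each drop to a single bond.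

Now, what would one expect from these structures alone? The forecaster reasoned that the trifluoroacetyl group would strongly deplete the double bond of electron density. It reasoned that the filled orbital of the azide should meet the empty orbital of the alkene. The forecaster thought that the filled orbital would be concentrated on N4 (a mistake, since in an azide it is largest on the substituted nitrogen, here N6) and that the empty orbital would be concentrated on C3. The forecaster inferred that N4 should bond to C3 and N6 to C8. The forecaster argued that the opposite orientation would press the cyanomethyl group on N6 against the two methyl groups on C3. It judged that these two preferences would reinforce each other. The forecaster expected that the trifluoroacetyl-bearing carbon at substituted nitrogen path would have the lower barrier and that a clear gap would separate the two barriers.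

The setting, unless another is named: electronic energy, ωB97M-V/def2-TZVP//B3LYP-D3(BJ)/def2-SVP, the gas phase, with a barrier measured from the separated molecules. On the order of the two barriers, the blind forecast that the trifluoroacetyl-bearing carbon at substituted nitrogen path would have the lower barrier does not hold: the barrier in electronic energy above the separated molecules at ωB97M-V/def2-TZVP//B3LYP-D3(BJ)/def2-SVP in the gas phase on the trifluoroacetyl-bearing carbon at terminal nitrogen path, 18.2 kcal/mol, is lower than that on the trifluoroacetyl-bearing carbon at substituted nitrogen path, 21.1 kcal/mol. The blind forecast of 4.0 kcal/mol for the gap by which the trifluoroacetyl-bearing carbon at substituted nitrogen path would lie below the other, both barriers taken in electronic energy above the separated molecules at ωB97M-V/def2-TZVP//B3LYP-D3(BJ)/def2-SVP in the gas phase, came out 6.9 kcal/mol too large.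

We can now write the outcome on the board. The trifluoroacetyl-bearing carbon at terminal nitrogen path is favoured over the trifluoroacetyl-bearing carbon at substituted nitrogen path, of the paths computed. In the calculation, the barrier in electronic energy above the separated molecules at ωB97M-V/def2-TZVP//B3LYP-D3(BJ)/def2-SVP in the gas phase of the trifluoroacetyl-bearing carbon at substituted nitrogen path lies 2.9 kcal/mol above that of the trifluoroacetyl-bearing carbon at terminal nitrogen path.

What sets the two saddle points apart? Both have the reacting atoms in a ring of five atoms, and in both the carbonyl of the trifluoroacetyl group is s-cis to the reacting C3-C8 double bond. We turn next to the forming bonds. Bond orders are Wiberg bond orders in the IAO basis, at B3LYP-D3(BJ)/def2-SVP. N6-C3 has covered 39% of the way to its product bond order at the transition state of the trifluoroacetyl-bearing carbon at terminal nitrogen path, and N4-C8 has covered 32% of the way to its product bond order. For the other orientation, N6-C8 has covered 34% of the way to its product bond order at the transition state of the trifluoroacetyl-bearing carbon at substituted nitrogen path, and N4-C3 has covered 47% of the way to its product bond order.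

How far has each transition state come as a whole? The mean share of their change in bond order that the two forming bonds have made at the transition state of the trifluoroacetyl-bearing carbon at terminal nitrogen path, 36%, and that at the transition state of the trifluoroacetyl-bearing carbon at substituted nitrogen path, 40%, are about the same. On the position along the path, the transition state of the trifluoroacetyl-bearing carbon at terminal nitrogen path is early, and the transition state of the trifluoroacetyl-bearing carbon at substituted nitrogen path is central. And the synchronicity of the two forming bonds? The synchronicity at the transition state of the trifluoroacetyl-bearing carbon at terminal nitrogen path, 0.90, is larger than that at the transition state of the trifluoroacetyl-bearing carbon at substituted nitrogen path, 0.84.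

Beyond the saddle points lie the two products. The reaction energy in electronic energy between the separate, relaxed molecules of the two sides at ωB97M-V/def2-TZVP//B3LYP-D3(BJ)/def2-SVP in the gas phase on the trifluoroacetyl-bearing carbon at substituted nitrogen path, -28.6 kcal/mol, is lower than that on the trifluoroacetyl-bearing carbon at terminal nitrogen path, -24.8 kcal/mol. Finally, we turn to the geometry's own level, where the barrier in electronic energy above the separated molecules at B3LYP-D3(BJ)/def2-SVP in the gas phase on the trifluoroacetyl-bearing carbon at terminal nitrogen path, 11.6 kcal/mol, is lower than that on the trifluoroacetyl-bearing carbon at substituted nitrogen path, 14.3 kcal/mol.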